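An imine group and an aldehyde group stand on the two neighbouring reacting carbons of one molecule, and two methyl groups on the reacting carbon of the other: `[H]/N=[CH:3]\[CH:6]=O.C[CH2:4]C>>C[CH:4](C)[CH:6]=O.N=[CH2:3]`. A carbon-carbon bond forms, a carbon-hydrogen bond forms, a carbon-carbon bond breaks and a carbon-hydrogen bond breaks: this pattern the step shares with the other members of its class, steps that start from two molecules, all from a public data set, all recomputed alike. The class takes in which changing bonds share an atom and leaves out all else in a structure; in size the members go up to 10 non-hydrogen atoms. The first molecule, `[H]/N=[CH:3]\[CH:6]=O`, is a chain of two carbons with nitrogen doubly bonded at one end and oxygen doubly bonded at the other. C3 is the imine carbon: it bears the nitrogen, one hydrogen and C6. C6 is the aldehyde carbon: it bears the oxygen, one hydrogen and C3. The nitrogen carries a hydrogen of its own. The second molecule, `C[CH2:4]C`, is propane. Its reacting atom is the central carbon C4, which bears the two methyl groups and two hydrogens, one of them H4. In the step C4-H4 breaks, C6-C3 breaks, C4-C6 forms and H4-C3 forms. At the saddle point the reacting atoms C3, C6, C4 and H4 form a ring of four atoms. The aldehyde group of `C[CH:4](C)[CH:6]=O` now stands on C4, which keeps its two methyl groups and one hydrogen; `[CH2:3]=N` is left with C3 bearing the former H4, its other hydrogen and the imine nitrogen. Gas phase, electronic energies, barriers from the separated molecules; the geometries come from B3LYP-D3(BJ)/def2-SVP. 79.4 kcal/mol at B3LYP/def2-SVP, 74.0 kcal/mol at B3LYP-D3(BJ)/def2-SVP: this step's barrier moves by -5.4 kcal/mol between the two. For that change the class's median is -5.7 kcal/mol over 86 steps computed alike; eight of ten lie between -6.9 kcal/mol and -4.4 kcal/mol; this step lies inside that span. The barrier at B3LYP-D3(BJ)/def2-SVP of a next step computed alike is estimated by its barrier at B3LYP/def2-SVP with the class's median added, give or take 1.3 kcal/mol: it held in eight of ten or more of these steps. Taken as it is, this step's barrier at B3LYP/def2-SVP misses the one at B3LYP-D3(BJ)/def2-SVP by 5.4 kcal/mol; the sum with the median, 73.7 kcal/mol, is 0.3 kcal/mol off, within the allowance. The 86 steps counted include this step.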